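Take nothing on trust and begin with the drawings: `C=[N:10][NH:9][N:4]=[C:1]=O>>[H]/[N:9]=[N:4]\[C:1](=O)[N:10]=C` is the first reaction, `[H]/[N:14]=[CH:7]/[CH:3]1C[CH:8]1[CH2:13]C>>C/[CH:13]=[CH:8]\C/[CH:3]=[CH:7]/[NH2:14]` the second. Between the chain of three nitrogens that hands a nitrogen over to its isocyanate carbon and the cyclopropane that opens while a hydrogen crosses to an imine nitrogen, which barrier stands higher, and does the gap between them stay the same from electronic energy to free energy?

Walk along the reactant of the first reaction atom by atom and check each link. A methylene end stands at one terminus, doubly bonded to N10. N10 is singly bonded to N9, and N9 carries a hydrogen. N9 is singly bonded to N4, and N4 belongs to the isocyanate group, with a double bond from N4 to C1 and a double bond from C1 to oxygen. The molecule is one unbranched chain of six heavy atoms: carbon, three nitrogens in a row, carbon, oxygen. It has no ring. Its bonds to hydrogen can be counted at once: two on the methylene carbon and one on N9, three in all.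

Now the change, bond by bond. N9-N10 breaks. N10-C1 forms. The nitrogen that moves takes its methylene end along and lands on the isocyanate carbon, two bonds down the chain from where it stood. N4-C1 drops to a single bond, and N9-N4 rises to a double bond. In the calculation the reacting atoms N10, N9, N4 and C1 form a ring of four atoms at the saddle point. The product reads differently from end to end. N9 now ends the chain with its hydrogen, joined by a double bond to N4. N4 is singly bonded to C1. C1 keeps its oxygen as a carbonyl group and now bears two nitrogens, N4 and N10. N10 still carries the methylene end through its double bond. The isocyanate group is gone, and so is the row of three nitrogens; a nitrogen-nitrogen double bond and a carbonyl carbon between two nitrogens are new. Check the hydrogens: the same three bonds to hydrogen stand on the same atoms at both ends of the arrow.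

The second reaction starts from a ring. C3, C8 and an unlabelled methylene carbon make up a cyclopropane, a ring of three carbons. C3 bears an imine group: C7, which has one hydrogen, is doubly bonded to N14, and N14 has one hydrogen of its own. C8 bears an ethyl group. Its inner carbon is C13, H13 is one of the two hydrogens on C13, and a methyl group stands at its outer end. Seven heavy atoms, then, and the count of bonds to hydrogen runs one on N14, one on C7, one on C3, two on the ring methylene, one on C8, two on C13 and three on the methyl group: eleven.

Here the moving atom is H13. C13-H13 breaks and N14-H13 forms. C3-C8 breaks in the same step, and the ring is gone. C8-C13 rises to a double bond, C7-C3 rises to a double bond, and N14-C7 drops to a single bond. At the saddle point of the calculation, N14, C7, C3, C8, C13 and H13 form a ring of six atoms. The product is an open chain of seven heavy atoms. From one end it reads: methyl group, C13 doubly bonded to C8, the former ring methylene as a link, C3 doubly bonded to C7, and N14 on C7 as an amino group with two hydrogens. Two carbon-carbon double bonds now stand in the molecule, with that methylene between them. The cyclopropane and the imine group are gone. Eleven bonds to hydrogen stand on this side of the arrow too, and one of them is new: the former H13 now sits on N14.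

Lay the two drawings next to each other. Both are rearrangements, with the same atoms on each side of the arrow. Both end in an open chain, and in both one atom or group changes its place while double bonds shift along the atoms between. Apart: the first reaction moves a nitrogen with its methylene end, the second a lone hydrogen; the first starts from an open chain, the second from a ring; the first has oxygen and three nitrogens, the second a single nitrogen and no oxygen. Read off the labels of both drawings, in the second reaction a hydrogen is among the atoms whose bonds form or break, in the first reaction none is; both start from one molecule and end as one; the two are paired because their electronic barriers lie within 5.0 kcal/mol, their heavy atoms within three, they share no molecule and are not of one class.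

The level is ωB97M-V/def2-TZVP on geometries from B3LYP-D3(BJ)/def2-SVP in the gas phase throughout; each barrier is counted from the minimum at the reactant end of the path. A frequency calculation at B3LYP-D3(BJ)/def2-SVP gives the zero-point and thermal terms; the temperature is 298.15 K.

For the first reaction, in kcal/mol: 46.0 in electronic energy, 44.7 with zero-point energy, 44.2 as an enthalpy, 45.4 as a free energy (harmonic, 1 atm), 45.3 as a free energy (low modes after Grimme, 1 M).

For the second reaction, in kcal/mol: 50.2 in electronic energy, 46.7 with zero-point energy, 46.2 as an enthalpy, 47.9 as a free energy (harmonic, 1 atm), 47.6 as a free energy (low modes after Grimme, 1 M).

Back at the drawings, one structure stands at each end of each arrow. From 1 atm to 1 M neither free-energy barrier moves: in each reaction one species becomes one saddle point. Apart from the standard state, the last step moves the first reaction's barrier by -0.1 and the second's by -0.3 kcal/mol: the low modes' treatment after Grimme.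

In electronic energy the second reaction's barrier is the higher by 4.2 kcal/mol, in free energy (low modes after Grimme, 1 M) by 2.3 kcal/mol: the gap has shrunk by 1.9 kcal/mol. Zero-point energy gives +2.2, the step to enthalpy 0.0, the step to free energy -0.5 and the last step +0.2 kcal/mol to the first reaction's barrier less the second's: in sum +1.9 kcal/mol, from -4.2 kcal/mol in electronic energy to -2.3 kcal/mol in free energy (low modes after Grimme, 1 M); a plus raises the first reaction's barrier against the second's. No other step moves the gap as far as zero-point energy does; among pairs of this kind (a hydrogen at the changing bonds in one reaction alone; both from one molecule to one) drawn as this one is, computed alike, in which one step leads at all, it is that step in 74 of every 100. Zero-point energy shifts the second reaction's barrier by -3.5 and the first reaction's by -1.3 kcal/mol; 2.2 kcal/mol lies between the two steps, and the lower one is the second reaction's.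

C13-H13 sits on the inner carbon of the ethyl group, next to the ring of the second reaction as drawn. Counted in the optimised structures, the first reaction has three modes above 2,500 cm-1 in the reactant and three at the saddle point; the second has eleven and ten; in both the first count equals the number of bonds to hydrogen atoms; in the second reaction one bond to hydrogen breaks, C13-H13, and one such mode is missing at the saddle point; in the first reaction none breaks and none is missing. Sorted into stretches of bonds to hydrogen and everything else, of the two zero-point steps the modes above 2,500 cm-1 give -0.3 in the first reaction and -4.3 kcal/mol in the second, 4.0 kcal/mol apart, the lower in the second reaction; all other modes together give -1.0 in the first and +0.8 kcal/mol in the second. For the nitrogen shift and the ring-opening hydrogen shift as drawn, in this pair, as in 79 of 100 of its kind, the lower zero-point step is that of the reaction with a hydrogen among the atoms whose bonds form or break; here every pair of the kind is counted, whichever step leads, and only the two zero-point steps are compared.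

Stretches of bonds to hydrogen make up the modes above 2,500 cm-1; the second reaction's saddle point has one such stretch fewer than the reactant, that of the bond to hydrogen that breaks, and that stretch's zero-point energy comes off the barrier; the modes above 2,500 cm-1 put 4.0 kcal/mol between the two zero-point steps, and all other modes together take back 1.8 kcal/mol of it.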